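In `COc1ccc([C:6](=[S:1])[O:2][c:8]2ccccc2)cc1>>COc1ccc([C:6]([S:1][c:8]2ccccc2)=[O:2])cc1` the bond C8-S1 has to be made and the bond C8-O2 has to be broken. As drawn, from left to right, this step is a 1,3 shift of an aryl group from oxygen to sulfur in O-aryl thiono compounds. The reactant is a thionoester, drawn neutral, with no formal charge on any atom. Its central carbon, C6, carries a double bond to S1, a single bond to O2 and a single bond to a benzene ring, and that ring bears a methoxy group para to C6. S1 is a terminal atom, bonded to C6 alone. O2 bridges C6 and C8. C8 is a ring carbon of a phenyl group that carries no further substituent; besides O2 it is bonded to two ring carbons, each of which bears a hydrogen atom. C8 and S1 stand at the two ends of the four-atom chain C8, O2, C6, S1, and the new bond joins those ends. Both C8-S1 and C8-O2 end at the same ring carbon, which is the point of attachment of the phenyl group. At C6, C6-S1 drops to a single bond and O2-C6 rises to a double bond. The product is a thioester, in which O2 is the terminal carbonyl oxygen on C6 and S1 links C6 to the phenyl carbon C8. Harmonic frequencies, geometries and energies all come from B3LYP-D3(BJ)/def2-SVP; an ideal gas, 1 atm, 298.15 K; both barriers are heights above the reactant at its lowest located minimum; throughout this class one molecule passes through the saddle point. Three terms lead from the electronic barrier to the free energy of activation: zero-point energy, thermal enthalpy, and minus the temperature times the entropy, each as a change. This step has an electronic barrier of 41.5 kcal/mol; in free energy it stands at 40.9 kcal/mol: a correction of -0.6 kcal/mol. The corrections of 253 counted steps of the class have a median of -1.1 kcal/mol; four fifths lie from -1.8 kcal/mol to -0.4 kcal/mol; the step told here lies inside that range. The rule to carry over: electronic barrier less 1.1 kcal/mol gives the barrier in free energy, within 0.7 kcal/mol for at least four in five counted steps. Checked on this step itself: 40.4 kcal/mol from the rule, 40.9 kcal/mol from the calculation, a distance of 0.5 kcal/mol, inside the margin.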